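`C1CC1[NH2+:3][BH3-:1].C1CC[C:5](=[O:8])C1`

A cyclopropyl group sits on the nitrogen N3 of the amine borane `C1CC1[NH2+:3][BH3-:1]`. Besides that group, N3 carries the boron B1, the hydrogen H3 and one further hydrogen, while B1 carries three hydrogens, one of them named H1. As drawn, N3 has a formal plus charge and B1 a formal minus charge. The other partner is cyclopentanone, `C1CC[C:5](=[O:8])C1`. Its carbonyl carbon C5 is a member of a ring of five carbons, with a methylene group of that ring on each side, and the oxygen O8 is joined to C5 alone. Neither partner has a further substituent on the ring carbons next to the reacting atoms. The whole reaction is `C1CC1[NH2+:3][BH3-:1].C1CC[C:5](=[O:8])C1>>C1CC1[NH:3][BH2:1].C1CC[CH:5]([OH:8])C1`. As drawn, from left to right, this step is a transfer of two hydrogens from an amine borane to a carbonyl group.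

Two bonds break: H3-N3 breaks at the nitrogen, and B1-H1 breaks at the boron. Two bonds form: H3-O8 forms at the oxygen, and H1-C5 forms at the carbon. The hydrogen taken from nitrogen therefore goes to oxygen, and the hydrogen taken from boron goes to carbon. C5-O8 drops to a single bond. B1-N3 is drawn as a single bond on each side of the arrow. The cyclopropyl ring and the ring of five carbons are drawn intact on both sides. The new alcohol is cyclopentanol, `[OH:8][CH:5]1CCCC1`, whose C5 now bears the former H1 and whose O8 now bears the former H3. Its partner among the products is `[BH2:1][NH:3]C1CC1`, drawn neutral, with one hydrogen on N3 and two on B1.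

Barriers from the complex of the two partners, in electronic energy, in the gas phase, on geometries optimised at B3LYP-D3(BJ)/def2-SVP. The two molecules first bind to a complex that lies 14.6 kcal/mol below them at B3LYP-D3(BJ)/def2-SVP; from the separated molecules the saddle point stands at 1.2 kcal/mol: the barriers here count from the complex, where the climb starts. Keep basis-set superposition in mind: with a double-zeta basis, partners that sit close use each other's basis functions, so the complex and the saddle point both come out a few kcal/mol too low relative to the separated molecules. This step's barrier reads 15.8 kcal/mol at B3LYP-D3(BJ)/def2-SVP and 17.5 kcal/mol at B3LYP-D3(BJ)/def2-TZVP, a move by +1.7 kcal/mol. Eight of ten of the 155 steps of its class computed alike show a move between +0.7 kcal/mol and +1.9 kcal/mol, with a median of +1.4 kcal/mol: this step lies inside that span. In eight of ten or more of these steps the class's median, added to the barrier at B3LYP-D3(BJ)/def2-SVP, gave the barrier at B3LYP-D3(BJ)/def2-TZVP to within 0.7 kcal/mol: on a next step of the class computed alike allow for that much. For this step the sum is 17.2 kcal/mol and the barrier at B3LYP-D3(BJ)/def2-TZVP 17.5 kcal/mol: 0.3 kcal/mol apart, within the allowance; taken as it is, the barrier at B3LYP-D3(BJ)/def2-SVP misses that at B3LYP-D3(BJ)/def2-TZVP by 1.7 kcal/mol; this step is one of the 155 steps counted.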